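In `C[C:3](=[O:7])[C:6](c1ccccn1)=[C:1]=[O:2].C[C:4](C(F)(F)F)=[O:10]>>C[C:3]1=[C:6](c2ccccn2)[C:1](=[O:2])[O:10][C@:4](C)(C(F)(F)F)[O:7]1` two bonds have to be made, O7-C4 and C1-O10. Nothing has to be cut away: every atom of the two reactants reappears in the product, and each pair of atoms bonded in a reactant is still bonded there.

Where do the new bonds start from? O7 is the oxygen of a ketone group at C3, and C3 also carries a methyl group. C3 is joined by a single bond to C6, which bears a pyridine ring through the ring carbon next to its nitrogen. C6 is doubly bonded to C1, and C1 is doubly bonded to O2, so C1 stands between two double bonds. In the other reactant, O10 is the ketone oxygen on C4, and C4 carries a methyl group and a trifluoromethyl group.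

What has to become of the double bonds already drawn? O7-C3 drops to a single bond. C6-C1 drops to a single bond. C4-O10 drops to a single bond. C3-C6 rises to a double bond. C1-O2 is drawn as a double bond on both sides of the arrow.

What does the product look like? It is a ring of six atoms, running O7, C3, C6, C1, O10, C4 and back to O7. C3 and C6 now share the one carbon-carbon double bond of that ring, with the methyl group on C3 and the pyridine ring on C6. C1 carries O2 as a carbonyl oxygen and is bound to O10. C4 has become a stereocentre with four different neighbours: O7, O10, the methyl group and the trifluoromethyl group. The product is drawn as one of its two mirror forms. The pyridine ring has no labelled atom in it and stands on C6 in both structures.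

How high is the barrier between the complex of these two reactants and this ring?

No structure was relaxed in a solvent: each number there rests on single points at the gas-phase geometries and is set against the gas phase; energies are electronic, at B3LYP-D3(BJ)/def2-SVP, the barrier counted from the complex of the two partners; 0.5 kcal/mol or less counts as about the same. The calculation finds a barrier of 10.5 kcal/mol in the gas phase.

Acetonitrile leaves the barrier unchanged to the tenth of a kcal/mol in the conductor-like model and leaves it unchanged to the tenth of a kcal/mol in SMD: both count as about the same as in the gas phase. Toluene leaves the barrier unchanged to the tenth of a kcal/mol in the conductor-like model and raises it by 0.2 kcal/mol in SMD: both count as about the same as in the gas phase. In the conductor-like model the barrier comes out about the same in acetonitrile and in toluene: 0.0 kcal/mol apart.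

By charge is meant the IAO charge. The labelled atoms, as drawn, are the ketone carbon C3 with O7, C6 and C1 with O2 of the same reactant, and the ketone carbon C4 with O10 of the other; at them O7-C4 and C1-O10 form, O7-C3, C6-C1 and C4-O10 each drop to a single bond, C3-C6 rises to a double bond, and C1-O2 is drawn double on both sides. The labelled atoms bear about as much charge, whatever its sign, at the transition state as at the reactant end of the path. Take 100 steps computed alike whose labelled atoms bear about as much charge, signs aside, at the transition state: acetonitrile in the conductor-like model lowers the barrier in 47 of them, leaves it about the same in 35 and raises it in 18; this step is among the 35 with about the same barrier; in SMD acetonitrile leaves this step's barrier about the same.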